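Step to work through: `CO[C:3]1=[C:4](OC)[C@H:5](c2ccco2)[C:6]1=O>>CO[C:3](/[C:4](OC)=[CH:5]/c1ccco1)=[C:6]=O`. The bonds to track: C6-C5 breaks, C6-C3 rises to a double bond, C4-C5 rises to a double bond, and C3-C4 drops to a single bond. One bond is lost outright; the other three changes are changes of order between atoms that stay joined.

Reading the two ends separately: the reactant `CO[C:3]1=[C:4](OC)[C@H:5](c2ccco2)[C:6]1=O` is a four-membered ring with a carbonyl group in it. In labels, C3 and C4 carry the methoxy groups, C5 carries the furan ring and one hydrogen, and C6 is the carbonyl carbon, joined to both C3 and C5. The product `CO[C:3](=[C:6]=O)/[C:4](=[CH:5]/c1ccco1)OC` is an open chain running from the furan ring through C5, C4 and C3 to C6, and C6 ends up doubly bonded to both C3 and its oxygen. As drawn, from left to right, this step is an electrocyclic ring opening of a cyclobutenone to a vinylketene.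

Open questions. How high is the climb from the reactant to the saddle point? One saddle point can be quoted with several barrier numbers, all correct, so which number is meant here? How far apart do those numbers stand when only the level changes? And where does the path end relative to its start?

Convention for these notes: unless something else is named, an energy here is an electronic energy at ωB97M-V/def2-TZVP on geometries from B3LYP-D3(BJ)/def2-SVP in the gas phase, and a barrier is counted from the minimum at the reactant end of the path. The climb comes out as a barrier of 26.4 kcal/mol in electronic energy above the minimum at the reactant end of the path at ωB97M-V/def2-TZVP//B3LYP-D3(BJ)/def2-SVP in the gas phase.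

Now keep the geometries and swap the level. On the geometries optimised at B3LYP-D3(BJ)/def2-SVP, the saddle point's and those of the minima on both sides, the barrier in electronic energy above the minimum at the reactant end of the path in the gas phase comes to 20.3 kcal/mol at B3LYP-D3(BJ)/def2-SVP, 24.5 kcal/mol at PBE0-D3(BJ)/def2-SVP, 27.1 kcal/mol at ωB97X-D/6-311+G(d,p), 28.0 kcal/mol at ωB97X-D/def2-SVP and 26.4 kcal/mol at ωB97M-V/def2-TZVP. Each shift below is counted against the level that made the geometries. In electronic energy in the gas phase, the change from B3LYP-D3(BJ)/def2-SVP to PBE0-D3(BJ)/def2-SVP//B3LYP-D3(BJ)/def2-SVP raises the barrier, counted from the minimum at the reactant end of the path, by 4.2 kcal/mol. Next, in electronic energy in the gas phase, the change from B3LYP-D3(BJ)/def2-SVP to ωB97X-D/6-311+G(d,p)//B3LYP-D3(BJ)/def2-SVP raises the barrier, counted from the minimum at the reactant end of the path, by 6.8 kcal/mol. And in electronic energy in the gas phase, the change from B3LYP-D3(BJ)/def2-SVP to ωB97X-D/def2-SVP//B3LYP-D3(BJ)/def2-SVP raises the barrier, counted from the minimum at the reactant end of the path, by 7.7 kcal/mol.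

Now to where the step leads. The step has a reaction energy of 15.2 kcal/mol in electronic energy between the minima at the two ends of the path at ωB97M-V/def2-TZVP//B3LYP-D3(BJ)/def2-SVP in the gas phase. The step also shows a reaction energy of 10.8 kcal/mol in electronic energy between the minima at the two ends of the path at B3LYP-D3(BJ)/def2-SVP in the gas phase.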